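On seeing the two structures, the forecaster thought of a dipole adding across a carbon-carbon double bond that carries a methoxy group at one end and a nitro group at the other. As drawn, partner A is `[CH2:2]=[N+:6]=[N-:7]`, which bears C2, N6 and N7, and partner B is `CO/[CH:8]=[CH:9]/[N+](=O)[O-]`, which bears C8 and C9. In the product `CO[C@H:8]1[CH2:2][N:6]=[N:7][C@@H:9]1[N+](=O)[O-]` these five atoms make up a five-membered ring; C2-C8 forms, and N7-C9 forms.

The forecaster reasoned that the carbon end of the dipole should be its nucleophilic terminus and that the alkene carbon remote from the nitro group should be the electrophilic site. It reasoned that the carbon-carbon bond would therefore develop first, while the nitrogen-carbon bond would trail, since negative charge gathering next to the nitro group was expected to spread into that group. The methoxy group was expected to work against the nitro group, so the barrier should stand above that of an alkene carrying the nitro group alone. The forecaster argued that the joining of two molecules into one would add an entropic cost to the free energy. The forecaster concluded that the saddle point would come early, with one forming contact expected to be clearly longer than the other and the ring expected to be still open.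

The geometry comes first. The reacting atoms form a ring of five atoms at the saddle point, and the optimised structure has C2-C8 at 2.03 Å at the transition state. On this carbon-carbon contact, the forecast of 2.20 Å for C2-C8 is 0.17 Å longer than the calculated value. The second contact appears as N7-C9 at 2.46 Å. The forecast of 2.80 Å for N7-C9 is 0.34 Å longer than the calculated value. For scale, the end of the path shows C2-C8 at 1.54 Å at the product end of the path and N7-C9 at 1.50 Å.

How far has the bonding come at these distances? A convention is needed here: charges are IAO charges and bond orders are Wiberg bond orders in the IAO basis, at B3LYP-D3(BJ)/def2-SVP. By that count, C2-C8 stands at 48% of its change in bond order at the transition state, and N7-C9 stands at 23% of its change in bond order. Across both, the two forming bonds have made 35% of their change in bond order on average. The bonds already present in the two molecules can be read in the same way: the calculation finds a C2-N6 bond order of 1.23, a C8-C9 bond order of 1.35 and an N6-N7 bond order of 2.36. Regarding the place of the saddle point along the path, the blind forecast that the transition state would be early holds: this is an early transition state.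

The flow of electrons between the molecules is also on hand: partner A has given up 0.21 e of charge at the transition state. Among the frontier orbitals, the gap from the HOMO of partner B to the LUMO of partner A at B3LYP-D3(BJ)/def2-SVP, 6.2 eV, is larger than the gap from the HOMO of partner A to the LUMO of partner B at B3LYP-D3(BJ)/def2-SVP, 4.0 eV.

What remains is the height of the saddle point. The convention for energies is this: unless something else is named, an energy here is a free energy (harmonic, 1 M) at M06-2X/def2-TZVP on geometries from B3LYP-D3(BJ)/def2-SVP in the gas phase, and a barrier is counted from the separated molecules. A decomposition is available in electronic energy: the 18.0 kcal/mol of electronic energy to distort partner A, the 13.1 kcal/mol of electronic energy to distort partner B and the electronic interaction energy of -19.5 kcal/mol between them add up to the barrier of 11.6 kcal/mol in electronic energy above the separated molecules at B3LYP-D3(BJ)/def2-SVP in the gas phase. Across the whole step, the computed balance is a -12.6 kcal/mol reaction energy in free energy (harmonic, 1 M) between the separate, relaxed molecules of the two sides at M06-2X/def2-TZVP//B3LYP-D3(BJ)/def2-SVP in the gas phase. The climb itself appears as a barrier in free energy (harmonic, 1 M) above the separated molecules at M06-2X/def2-TZVP//B3LYP-D3(BJ)/def2-SVP in the gas phase that comes to 26.2 kcal/mol. Set against that figure, the blind forecast of 24.0 kcal/mol for the barrier in free energy (harmonic, 1 M) above the separated molecules at M06-2X/def2-TZVP//B3LYP-D3(BJ)/def2-SVP in the gas phase lies 2.2 kcal/mol under the calculated value.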